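How high is the barrier of this step, and which of its numbers should I call the barrier?

Let us begin with the groups on the reacting atoms in `C[Si](C)(C)[C:3](=[O:8])[CH:6]=[C:5]=[O:4].[CH:1]#[CH:10]>>C[Si](C)(C)[c:3]1[o:8][cH:1][cH:10][c:5](=[O:4])[cH:6]1`. C3 carries the trimethylsilyl group and is double bonded to O8. Its neighbour C6 is bonded to C5, the central ketene carbon, and C5 holds O4. In the partner, C1 and C10 each carry one hydrogen and share a triple bond. Two bonds form, O8-C1 and C5-C10. The product ring has six atoms.

As drawn, from left to right, this step is a [4+2] cycloaddition of an alpha-oxoketene with an alkyne to a 4H-pyran-4-one.

From these structures one would expect the ketene carbon C5 to be strongly electrophilic and the carbonyl oxygen O8 to be a ready nucleophilic end. The forecaster thought acetylene a rather poor partner because it carried no activating group and its triple bond would have to bend considerably. The forecaster assumed that the trimethylsilyl group would not raise the barrier appreciably because C3 would form no new bond. The forecaster reasoned that two pi bonds would be traded for two sigma bonds and that the reactive cumulene would be consumed. It thought the product ring would be conjugated, with the ring oxygen lone pair delocalizing toward the carbonyl at C5. It concluded that the step would be strongly downhill.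

Now for the convention: what follows is electronic energy at ωB97M-V/def2-TZVP on geometries from B3LYP-D3(BJ)/def2-SVP in the gas phase wherever nothing else is named, with each barrier counted from the separated molecules. The calculation gives this step a barrier in electronic energy above the separated molecules at ωB97M-V/def2-TZVP//B3LYP-D3(BJ)/def2-SVP in the gas phase that comes to 21.7 kcal/mol. The blind forecast of 25.0 kcal/mol for the barrier in electronic energy above the separated molecules at ωB97M-V/def2-TZVP//B3LYP-D3(BJ)/def2-SVP in the gas phase came out 3.3 kcal/mol too high.

That is only the first kind of energy, so let us go through the others in turn. Zero-point energy is the vibrational energy that every molecule keeps even in its lowest state. With that term included, the step has a barrier in electronic energy with zero-point energy above the separated molecules at ωB97M-V/def2-TZVP//B3LYP-D3(BJ)/def2-SVP in the gas phase that comes to 22.9 kcal/mol. Enthalpy comes next, with a barrier in enthalpy above the separated molecules at ωB97M-V/def2-TZVP//B3LYP-D3(BJ)/def2-SVP in the gas phase that comes to 22.0 kcal/mol. Free energy brings a barrier in free energy (harmonic, 1 atm) above the separated molecules at ωB97M-V/def2-TZVP//B3LYP-D3(BJ)/def2-SVP in the gas phase that comes to 33.1 kcal/mol. Treating the low modes differently gives a barrier in free energy (low modes after Grimme, 1 atm) above the separated molecules at ωB97M-V/def2-TZVP//B3LYP-D3(BJ)/def2-SVP in the gas phase that comes to 33.3 kcal/mol. A change of standard state gives a barrier in free energy (harmonic, 1 M) above the separated molecules at ωB97M-V/def2-TZVP//B3LYP-D3(BJ)/def2-SVP in the gas phase that comes to 31.2 kcal/mol. With both choices made, you have a barrier in free energy (low modes after Grimme, 1 M) above the separated molecules at ωB97M-V/def2-TZVP//B3LYP-D3(BJ)/def2-SVP in the gas phase that comes to 31.4 kcal/mol. Each of these numbers belongs to one and the same saddle point, so a barrier needs its kind of energy named beside it.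

Now to where the step leads. The step ends in a reaction energy in electronic energy between the minima at the two ends of the path at ωB97M-V/def2-TZVP//B3LYP-D3(BJ)/def2-SVP in the gas phase that comes to -58.8 kcal/mol. It also has a reaction energy in electronic energy between the minima at the two ends of the path at B3LYP-D3(BJ)/def2-SVP in the gas phase that comes to -63.0 kcal/mol. Its third figure is a reaction energy in electronic energy between the separate, relaxed molecules of the two sides at ωB97M-V/def2-TZVP//B3LYP-D3(BJ)/def2-SVP in the gas phase that comes to -62.5 kcal/mol. The blind forecast of -55.0 kcal/mol for the reaction energy in electronic energy between the separate, relaxed molecules of the two sides at ωB97M-V/def2-TZVP//B3LYP-D3(BJ)/def2-SVP in the gas phase came out 7.5 kcal/mol too high.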